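Note to self, for later. The forecaster could see the structures, the bonds that change, the level and the medium; it could see no number of the calculation.

The step as drawn: `O=[c:6]1[o:3][n:7][c:5](-[c:1]2ccc(-c3ccco3)cc2)[o:9]1>>O=[C:6]=[O:3].c1coc(-c2cc[c:1]([N:7]=[C:5]=[O:9])cc2)c1`.

The step drawn here, read from left to right, is a loss of carbon dioxide from a dioxazolone to an isocyanate (the Lossen type).

The reactant has a five-membered ring with an exocyclic carbonyl oxygen. Going round that ring gives C6, O3, N7, C5 and O9, then back to C6. C6 carries the carbonyl oxygen. C5 carries the aryl ring through C1, and that aryl ring has a furyl group at its para position. Comparing the two sides of the arrow, C1-N7 forms, and C1-C5, N7-O3 and C6-O9 break. C6 leaves with O3 and the carbonyl oxygen as carbon dioxide. N7, C5 and O9 stay behind as the isocyanate group, now attached to C1 through nitrogen.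

The forecaster reasoned that N7-O3, a weak bond, would act as the trigger. Carbon dioxide should then leave as C6-O9 parted. The forecaster pictured C1 bridging C5 and N7 during the shift. It reasoned that the para furyl group should help that bridging. It also reasoned that forming carbon dioxide should pull the process along. The forecaster argued that breaking N7-O3 and C6-O9 while C1-C5 loosened would still cost energy, and it judged the barrier from that balance. The forecaster expected N7-O3 to be stretched but still present at the transition state. It expected C1-N7 to be only starting to form, and it expected C1-C5 to stay mostly intact. The forecaster reasoned that bond breaking would run ahead of a partly developed migration, and it concluded that the transition state would be central overall.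

Now to the calculation. The saddle point carries a single imaginary frequency of 447i cm-1. The path runs in one stage.

Start with N7-O3. The calculation has N7-O3 measuring 1.41 Å at the reactant end of the path and N7-O3 measuring 1.96 Å at the transition state. The forecast of 1.95 Å for N7-O3 came out 0.01 Å too short, which counts as a hit.

Next comes the new bond, with C1-N7 measuring 1.39 Å at the product end of the path and C1-N7 measuring 2.13 Å at the transition state. The forecast of 2.05 Å for C1-N7 came out 0.08 Å too short, which counts as a hit.

The other ring bond that breaks shows C6-O9 measuring 1.38 Å at the reactant end of the path and C6-O9 measuring 2.02 Å at the transition state. The bond from the aryl ring to the old ring shows C1-C5 measuring 1.45 Å at the reactant end of the path and C1-C5 measuring 1.52 Å at the transition state.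

Now to the bonding. The bond orders are of Wiberg's kind, in the IAO basis and the charges are IAO charges, at B3LYP-D3(BJ)/def2-SVP. How far has each bond come? C1-N7 has covered 17% of the way to its product bond order at the transition state, and C1-C5 has covered 21% of the way to its product bond order. N7-O3 has covered 66% of the way to its product bond order, and C6-O9 has covered 74% of the way to its product bond order. On average the four forming and breaking bonds stand at 44% of their change in bond order. The step carries a synchronicity of 0.62 at the transition state. The blind forecast that the transition state would be central holds: the saddle point is central.

On the sequence along the path, along the path N7-O3 changes before C1-N7, and along the path C6-O9 changes before C1-N7. The imaginary mode can be split up by bond as well. N7-O3 makes up 42% of the stretching of the four forming and breaking bonds in the imaginary mode, and C6-O9 makes up 36% of the stretching of the four forming and breaking bonds in the imaginary mode. C1-N7 makes up 21% of the stretching of the four forming and breaking bonds in the imaginary mode, and C1-C5 makes up 1% of the stretching of the four forming and breaking bonds in the imaginary mode.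

Two further bonds show a C5-O9 bond order of 1.46 at the transition state and an O3-C6 bond order of 1.65. Charges on the two ring oxygens come next, with a charge of -0.30 e on O9 at the reactant end of the path and a charge of -0.45 e on O9 at the transition state. The other ring oxygen shows a charge of -0.21 e on O3 at the reactant end of the path and a charge of -0.32 e on O3 at the transition state.

What remains is the energy. The level is M06-2X/def2-TZVP//B3LYP-D3(BJ)/def2-SVP in the gas phase and the energies are given in electronic energy, unless something else is named; a barrier is counted from the minimum at the reactant end of the path. The step as a whole has a reaction energy in electronic energy between the minima at the two ends of the path at M06-2X/def2-TZVP//B3LYP-D3(BJ)/def2-SVP in the gas phase that comes to -41.5 kcal/mol. Two continuum checks belong in these notes. Going from the gas phase to the SMD (solvation model based on density) continuum model of acetonitrile at B3LYP-D3(BJ)/def2-SVP, in electronic energy, lowers the barrier, counted from the reactant at its lowest located minimum, by 1.7 kcal/mol. Going from the gas phase to the SMD (solvation model based on density) continuum model of toluene at B3LYP-D3(BJ)/def2-SVP, in electronic energy, moves the barrier, counted from the reactant at its lowest located minimum, by 0.7 kcal/mol, which counts as about the same.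

As for the climb itself, with the saddle point and the minima on both sides kept as optimised at B3LYP-D3(BJ)/def2-SVP, the barrier in electronic energy above the minimum at the reactant end of the path in the gas phase comes to 41.8 kcal/mol at B3LYP-D3(BJ)/def2-SVP, 40.8 kcal/mol at B3LYP/6-31G(d), 47.2 kcal/mol at M06-2X/6-311+G(d,p), 43.2 kcal/mol at ωB97X-D/6-311+G(d,p) and 49.8 kcal/mol at M06-2X/def2-TZVP. The blind forecast of 36.0 kcal/mol for the barrier in electronic energy above the minimum at the reactant end of the path at M06-2X/def2-TZVP//B3LYP-D3(BJ)/def2-SVP in the gas phase came out 13.8 kcal/mol too low.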